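The azide `COC[N:3]=[N+:4]=[N-:6]` and the alkyne `[CH:7]#[C:5]c1ccc(Br)cc1` are the same starting structures on both paths, and what differs between the paths is the pairing of their ends. In the azide a methoxymethyl group is bonded to N3, N4 stands in the middle of the nitrogen chain, and N6 is the terminal nitrogen. In the alkyne the bromophenyl ring is bonded to C5, and C7 carries a hydrogen. Two bonds have to form, each between a nitrogen end and a carbon end, and two pairings are open.

One pairing is the substituted carbon at substituted nitrogen path, `COC[N:3]=[N+:4]=[N-:6].Brc1ccc([C:5]#[CH:7])cc1>>COC[n:3]1[n:4][n:6][cH:7][c:5]1-c1ccc(Br)cc1`, where N3-C5 and N6-C7 form. The other is the substituted carbon at terminal nitrogen path, `COC[N:3]=[N+:4]=[N-:6].Brc1ccc([C:5]#[CH:7])cc1>>COC[n:3]1[n:4][n:6][c:5](-c2ccc(Br)cc2)[cH:7]1`, where N3-C7 and N6-C5 form. The drawn products are `COC[n:3]1[n:4][n:6][cH:7][c:5]1-c1ccc(Br)cc1` and `COC[n:3]1[cH:7][c:5](-c2ccc(Br)cc2)[n:6][n:4]1`: each is a five-membered ring of three nitrogens and two carbons, with the methoxymethyl group on N3. In the one the bromophenyl ring stands on the ring carbon next to N3, in the other on the ring carbon next to N6. Which pairing has which barrier, and in what do the two transition states differ?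

How far have the new bonds come at the transition states? On both paths the reacting atoms N3, N4, N6, C5 and C7 form a ring of five atoms there. Bond change needs a yardstick here: bond orders are Wiberg bond orders in the IAO basis and charges are IAO charges, at B3LYP-D3(BJ)/def2-SVP. On the path that pairs N3 with C5, N3-C5 has made 20% of its change in bond order at the transition state of the substituted carbon at substituted nitrogen path, and N6-C7 has made 25% of its change in bond order. On the path that pairs N3 with C7, N3-C7 has made 24% of its change in bond order at the transition state of the substituted carbon at terminal nitrogen path, and N6-C5 has made 20% of its change in bond order.

How high is each barrier, and which path has the advantage? Both paths start from the same two molecules, and the energy scale comes in at this point: what follows is electronic energy at ωB97M-V/def2-TZVP on geometries from B3LYP-D3(BJ)/def2-SVP in the gas phase, with each barrier counted from the separated molecules, wherever nothing else is named. In the calculation, going from the substituted carbon at substituted nitrogen path to the substituted carbon at terminal nitrogen path raises the barrier in electronic energy above the separated molecules at ωB97M-V/def2-TZVP//B3LYP-D3(BJ)/def2-SVP in the gas phase by 2.1 kcal/mol, from 17.8 kcal/mol to 19.9 kcal/mol. With both barriers in view, the substituted carbon at substituted nitrogen path is favoured over the substituted carbon at terminal nitrogen path, of the paths computed.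

Do the two drawn products differ much in energy? Each is the same kind of ring, built from the same atoms. For the two whole reactions, the reaction energy in electronic energy between the separate, relaxed molecules of the two sides at ωB97M-V/def2-TZVP//B3LYP-D3(BJ)/def2-SVP in the gas phase on the substituted carbon at substituted nitrogen path, -74.7 kcal/mol, and that on the substituted carbon at terminal nitrogen path, -75.3 kcal/mol, are about the same.

Where on the way do the transition states stand, and does one new bond run ahead of the other inside a path? The transition state is early in both paths. Within each path, at the transition state of the substituted carbon at substituted nitrogen path, N6-C7 and N3-C5 are about equally far along, and at the transition state of the substituted carbon at terminal nitrogen path, N3-C7 and N6-C5 are about equally far along.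

What charges do the reacting atoms carry at the transition states? For the two nitrogen ends, the two paths are about the same in the charge on N3 and the charge on N6, all at the transition state. The carbons change partners from one path to the other: C5 meets N3 on one path and N6 on the other, and C7 does the reverse. On the substituted carbon at substituted nitrogen path the calculation shows C5 with a charge of -0.02 e at the transition state of the substituted carbon at substituted nitrogen path and C7 with a charge of -0.21 e. On the substituted carbon at terminal nitrogen path the optimised structure has C5 with a charge of -0.06 e at the transition state of the substituted carbon at terminal nitrogen path and C7 with a charge of -0.19 e.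

One question remains: how do the two barriers stand with the method that produced the geometries? There, the barrier in electronic energy above the separated molecules at B3LYP-D3(BJ)/def2-SVP in the gas phase on the substituted carbon at terminal nitrogen path, 14.3 kcal/mol, is higher than that on the substituted carbon at substituted nitrogen path, 12.0 kcal/mol.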